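`COC(=O)[N-:7]/[N+:3](C)=[N:9]/C.c1cc([C:4]#[CH:2])co1`

Two bonds have to be made here: N9-C2 and N7-C4. In the same step N9-N3 drops to a single bond, and C2-C4, drawn as a triple bond on the left, is drawn as a double bond on the right. As a chemist who makes rings for a living, I want the whole drawing in front of me: `COC(=O)[N-:7]/[N+:3](C)=[N:9]/C.c1cc([C:4]#[CH:2])co1>>COC(=O)[N:7]1[N:3](C)[N:9](C)[CH:2]=[C:4]1c1ccoc1`. As drawn, from left to right, this step is a 1,3-dipolar cycloaddition of an azimine to an alkyne.

Start with the partner that holds the nitrogens, `C/[N:9]=[N+:3](\C)[N-:7]C(=O)OC`. Three nitrogens sit in a chain. N7 at one end carries the methoxycarbonyl group and the formal negative charge. N3 in the middle carries a methyl group and the formal positive charge. N9 at the other end carries the second methyl group and is double-bonded to N3. The other partner, `[CH:2]#[C:4]c1ccoc1`, is a terminal alkyne: C2 is the end carbon with its hydrogen, and C4 is joined to the furan ring.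

Now the drawn product, `COC(=O)[N:7]1[C:4](c2ccoc2)=[CH:2][N:9](C)[N:3]1C`. It has a ring of five atoms, made up of N7, N3, N9, C2 and C4. The furan ring sits on C4, next to N7, and the hydrogen stays on C2, next to N9. The two formal charges are gone from the drawing. The furan ring, the methyl groups and the methoxycarbonyl group keep their places on the atoms that carried them.

So the drawing tells me which atoms meet. It leaves open what the step costs and where its top lies. A word on the accounting comes in here. What follows is electronic energy at B3LYP-D3(BJ)/def2-SVP in the gas phase wherever nothing else is named, with each barrier counted from the complex of the two partners. By bond order is meant the Wiberg bond order in the IAO basis, by charge the IAO charge.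

How high is the barrier? The calculation gives a barrier of 15.0 kcal/mol in electronic energy above the complex of the two partners at B3LYP-D3(BJ)/def2-SVP in the gas phase, beside a barrier of 18.4 kcal/mol in electronic energy above the complex of the two partners at ωB97M-V/def2-TZVP//B3LYP-D3(BJ)/def2-SVP in the gas phase.

Where does the transition state lie? Judged by how far the bond changes have come, the transition state is early, and the transition state lies at 39% of the stretch of the path in which the bonds change. The path runs in one stage.

The atoms to watch are the two pairs that have to meet, N9 with C2 and N7 with C4: at 49% of the stretch of the path in which the bonds change the electronic energy at B3LYP-D3(BJ)/def2-SVP in the gas phase is 13.5 kcal/mol above the complex of the two partners, with N9-C2 at 1.91 Å (bond order 0.54), N7-C4 at 2.21 Å (0.36).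

Turn again to the same pairs, N9 with C2 and N7 with C4: at 97% of that stretch the energy is -29.7 kcal/mol, with N9-C2 at 1.42 Å (bond order 1.11), N7-C4 at 1.64 Å (0.86).

At 97% of that stretch the path is not yet at its end: the energy there lies 16.9 kcal/mol above the minimum at the product end of the path. Over the whole path the calculation finds a reaction energy in electronic energy between the minima at the two ends of the path at B3LYP-D3(BJ)/def2-SVP in the gas phase that comes to -46.6 kcal/mol.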